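Let us begin with what the forecaster could see: the structures, the bonds that change, the level and the medium. It saw not one number of the calculation. You stand in the same spot now, so take the reaction as drawn: `[H]/N=[C:5](\N)[O:2]O.C=[CH:7]C>>[H]/N=[C:5](\N)[C:7](=C)C.O[OH:2]`. Partner A is `C=[CH:7]C`, which bears H7 and C7, and partner B is `[H]/N=[C:5](\N)[O:2]O`, which bears O2 and C5.

What can you read off? C7 is the middle carbon of the alkene, and it carries a methyl group, the hydrogen H7 and a double bond to a methylene end. C5 carries two nitrogens, one of them by a double bond, and the oxygen O2. O2 is joined to a second oxygen that bears its own hydrogen. Two bonds break, C7-H7 and C5-O2. Two bonds form, C7-C5 and H7-O2. The reacting atoms make up a ring of four atoms at the transition state.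

How would you reason from there? The forecaster reasoned that an exchange through four centres is costly by its nature. It thought the carbon-hydrogen bond on C7 strong and C5-O2 a normal single bond, and it judged that the ring would force H7 along a bent path with poor overlap. The forecaster expected the nitrogens on C5 to ease the loosening of C5-O2 and the methyl on C7 to give some help, but it judged these effects to be small against the cost of the ring. The forecaster inferred a value for the barrier from these costs. It reasoned that the exchange trades a carbon-hydrogen and a carbon-oxygen bond for a carbon-carbon and an oxygen-hydrogen bond, so the energy of the whole step should stay close to even, and the transition state should sit near the middle of the path. The forecaster expected C5-O2 to be stretched past its resting length and still unsevered, and it expected C7-H7 to be drawn out with H7 shared between C7 and O2.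

Now the calculation, and the saddle point it locates, which has a single imaginary frequency of 1537i cm-1. Which bonds carry that motion? Of the stretching of the four forming and breaking bonds in the imaginary mode, C7-H7 makes up 52%, and of the stretching of the four forming and breaking bonds in the imaginary mode, H7-O2 makes up 46%. Of the stretching of the four forming and breaking bonds in the imaginary mode, C7-C5 makes up 1%, and of the stretching of the four forming and breaking bonds in the imaginary mode, C5-O2 makes up 1%.

Turn to the lengths, with the bond on C7 as the opening case. Along C7-H7 the path starts with a C7-H7 distance of 1.10 Å at the reactant end of the path and comes to a C7-H7 distance of 1.38 Å at the transition state. The forecast of 1.38 Å for C7-H7 came out exactly right, which counts as a hit. Next, the bond on C5. Here the path starts with a C5-O2 distance of 1.36 Å at the reactant end of the path and comes to a C5-O2 distance of 1.73 Å at the transition state. The forecast of 1.98 Å for C5-O2 came out 0.25 Å too long. The new bonds at the saddle point show a C7-C5 distance of 1.99 Å and an H7-O2 distance of 1.22 Å. Then come a C7-C5 distance of 1.50 Å at the product end of the path and an H7-O2 distance of 0.97 Å.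

How far has each bond come? By bond order is meant the Wiberg bond order in the IAO basis, by charge the IAO charge, at B3LYP-D3(BJ)/def2-SVP. The bond order of C7-C5 at the transition state, 0.42, and that of H7-O2, 0.40, are about the same, and the bond order of C7-H7 at the transition state, 0.38, is smaller than that of C5-O2, 0.53. C7-C5 stands at 42% of its change in bond order at the transition state, and H7-O2 stands at 46% of its change in bond order. C7-H7 stands at 59% of its change in bond order, and C5-O2 stands at 50% of its change in bond order. At the transition state, C7-C5 is less advanced than C7-H7, and C5-O2 and H7-O2 are about equally far along at the transition state. On average the four forming and breaking bonds stand at 49% of their change in bond order at the transition state. The blind forecast that the transition state would be central holds: this is a central transition state.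

What of the path itself? Along the path the bonds change in one stage, and along the path C7-H7 and C5-O2 change together. And where does the charge go? H7 carries 0.13 e on H7 at the reactant end of the path and then 0.29 e on H7 at the transition state. O2 carries -0.18 e on O2 at the reactant end of the path and then -0.27 e on O2 at the transition state. Between the partners, partner A has given up 0.14 e of charge at the transition state, and partner B has taken up 0.14 e of charge at the transition state.

Last comes the energy. What follows is electronic energy at M06-2X/def2-TZVP on geometries from B3LYP-D3(BJ)/def2-SVP in the gas phase wherever nothing else is named, with each barrier counted from the complex of the two partners. The step as a whole carries a reaction energy in electronic energy between the minima at the two ends of the path at M06-2X/def2-TZVP//B3LYP-D3(BJ)/def2-SVP in the gas phase that comes to -0.9 kcal/mol. And the climb? On the geometries optimised at B3LYP-D3(BJ)/def2-SVP, the saddle point's and those of the minima on both sides, the barrier in electronic energy above the complex of the two partners in the gas phase comes to 82.9 kcal/mol at B3LYP-D3(BJ)/def2-SVP, 88.1 kcal/mol at ωB97M-V/def2-TZVP and 88.9 kcal/mol at M06-2X/def2-TZVP. The blind forecast of 63.0 kcal/mol for the barrier in electronic energy above the complex of the two partners at M06-2X/def2-TZVP//B3LYP-D3(BJ)/def2-SVP in the gas phase came out 25.9 kcal/mol too low.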